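What the forecaster could see were the structures, the bonds that change, the level, the medium and the question asked; what it could not see was any number of the calculation. The step it faced is this one: `Cc1ccc(/[CH:1]=[CH:2]/[CH2:6][B:5](C)C)cc1>>Cc1ccc([C@H:1]([B:5](C)C)[CH:2]=[CH2:6])cc1`.

The step drawn here, read from left to right, is a 1,3-borotropic shift of an allylboron compound.

What do the structures show? On the left, boron B5 carries two methyl groups and is bonded to the methylene carbon C6. The chain runs from C6 through C2 to C1, and C1 is attached to a benzene ring that bears a methyl group. The double bond of the chain joins C1 and C2. On the right, B5 is bonded to C1, and the double bond joins C2 and C6 at the end of the chain. B5-C1 forms and B5-C6 breaks. Across the same change, C6-C2 rises to a double bond and C2-C1 drops to a single bond. C1 ends up carrying a hydrogen, the ring, the boron and the new vinyl group.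

Where should the saddle point lie along the path? The forecaster reasoned that the double bond of the reactant shared conjugation with the ring. It reasoned that the product would lose this conjugation. The forecaster judged that the new carbon-boron bond at the benzylic carbon would not make up for that loss. The forecaster concluded that the product would lie uphill of the reactant and that the transition state should therefore be late.

How high should the barrier be? The forecaster reasoned that the empty orbital on boron would accept electron density from the double bond as the old bond loosened. It thought that this would keep the migration easy. It also thought that the two methyl groups would weaken boron as a Lewis acid and push the barrier upward. The forecaster inferred a single figure for the barrier from these two effects.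

What should the two bonds to boron look like at the top? The forecaster pictured boron bridging C1 and C6. It expected boron to stand roughly equidistant from the two carbons and slightly closer to C1, with a separate figure guessed for each distance.

Now the energies, starting with the two ends of the step. What follows is electronic energy at PBE0-D3(BJ)/def2-SVP on geometries from B3LYP-D3(BJ)/def2-SVP in the gas phase wherever nothing else is named, with each barrier counted from the reactant at its lowest located minimum. Between reactant and product, the calculation places a 6.1 kcal/mol reaction energy in electronic energy between the separate, relaxed molecules of the two sides at PBE0-D3(BJ)/def2-SVP//B3LYP-D3(BJ)/def2-SVP in the gas phase.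

How high is the climb to the saddle point? On the geometries optimised at B3LYP-D3(BJ)/def2-SVP, the saddle point's and those of the minima on both sides, the barrier in electronic energy above the reactant at its lowest located minimum in the gas phase comes to 16.4 kcal/mol at B3LYP-D3(BJ)/def2-SVP, 17.8 kcal/mol at B3LYP-D3(BJ)/def2-TZVP, 12.2 kcal/mol at PBE0-D3(BJ)/def2-TZVP, 13.3 kcal/mol at ωB97X-D/def2-SVP and 11.3 kcal/mol at PBE0-D3(BJ)/def2-SVP. The blind forecast of 17.0 kcal/mol for the barrier in electronic energy above the reactant at its lowest located minimum at PBE0-D3(BJ)/def2-SVP//B3LYP-D3(BJ)/def2-SVP in the gas phase came out 5.7 kcal/mol too high.

What does the geometry at the top look like? For the bond that forms, the optimised path has B5-C1 measuring 1.60 Å at the product end of the path and B5-C1 measuring 1.76 Å at the transition state. The forecast of 2.02 Å for B5-C1 came out 0.26 Å too long.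

And the bond that breaks? Here the computed path has B5-C6 measuring 1.59 Å at the reactant end of the path and B5-C6 measuring 1.98 Å at the transition state. The forecast of 2.10 Å for B5-C6 came out 0.12 Å too long, which counts as a hit.

How are the electrons shared out at that point? By bond order is meant the Wiberg bond order in the IAO basis, by charge the IAO charge, at B3LYP-D3(BJ)/def2-SVP. The saddle point carries a B5-C1 bond order of 0.63 at the transition state and a B5-C6 bond order of 0.46. Within the allyl chain it carries a C6-C2 bond order of 1.39 and a C2-C1 bond order of 1.15. On boron, the path goes from 0.35 e on B5 at the reactant end of the path to 0.21 e on B5 at the transition state. On the methylene carbon, it goes from -0.38 e on C6 at the reactant end of the path to -0.29 e on C6 at the transition state.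

How far has the step come at the top, and in how many stages does it run? Along the path the bonds change in one stage, with a synchronicity of 0.89 at the transition state. B5-C1 stands at 67% of its change in bond order at the transition state, and B5-C6 stands at 54% of its change in bond order. The two forming and breaking bonds have made 61% of their change in bond order on average. The blind forecast that the transition state would be late holds: the saddle point is late.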